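Look at the drawn structures before you touch a number. The dipole in the hydrogen member is `[CH:4]#[N+:3][S-:5]`, and in the trifluoromethyl member it is `FC(F)(F)[C:4]#[N+:3][S-:5]`. Both meet the same alkene, `[CH2:8]=[C:7](C)c1cccnc1`. What sits on the reacting atoms? C7 carries a methyl group and a pyridyl ring, and C8 is a bare methylene end. At the other partner, N3 stands in the middle with its formal plus charge, S5 stands at the end with its formal minus charge, and C4 holds the one group that varies. Two bonds form, C4-C7 and S5-C8, so a ring closes. C7-C8 drops to a single bond, and C4-N3 goes from triple to double. You can see, then, that the change sits directly on an atom that gains a bond.

What should such a change do? The forecaster reasoned that the filled orbital of the alkene would interact mainly with the empty orbital of the dipole. A trifluoromethyl group on C4 should pull electron density by induction and lower that empty orbital. The forecaster expected a tighter orbital gap and a lower barrier than with hydrogen. It also expected the group to push against the methyl and pyridyl substituents on C7 and to erode part of that electronic gain. The forecaster concluded that the trifluoromethyl member would have the lower barrier, and that the gap would stay short of the full electronic gain.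

Unless something else is named, an energy here is an electronic energy at ωB97M-V/def2-TZVP on geometries from B3LYP-D3(BJ)/def2-SVP in the gas phase, and a barrier is counted from the separated molecules. Take the direction of the effect: the blind forecast that the trifluoromethyl member would have the lower barrier holds: the barrier in electronic energy above the separated molecules at ωB97M-V/def2-TZVP//B3LYP-D3(BJ)/def2-SVP in the gas phase for the trifluoromethyl member, 5.8 kcal/mol, is lower than that for the hydrogen member, 8.8 kcal/mol. The blind forecast of 2.0 kcal/mol for the gap by which the trifluoromethyl member would lie below the other, both barriers taken in electronic energy above the separated molecules at ωB97M-V/def2-TZVP//B3LYP-D3(BJ)/def2-SVP in the gas phase, came out 1.0 kcal/mol too small, which counts as a hit. In the calculation, the barrier in electronic energy above the separated molecules at ωB97M-V/def2-TZVP//B3LYP-D3(BJ)/def2-SVP in the gas phase of the trifluoromethyl member lies 3.0 kcal/mol below that of the hydrogen member.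

Now open up the two transition states. The bond orders are of Wiberg's kind, in the IAO basis and the charges are IAO charges, at B3LYP-D3(BJ)/def2-SVP. The transition state is early in both members. How far has each new bond come? At the transition state of the hydrogen member, S5-C8 and C4-C7 are about equally far along, and S5-C8 and C4-C7 are about equally far along at the transition state of the trifluoromethyl member. The two members are about the same in the share of its change in bond order that C4-C7 has made, the share of its change in bond order that S5-C8 has made, the charge on C7 and the charge on C8, all at the transition state.

Where, then, do you look for a difference? The varied group stands on C4, so begin with that atom. In the optimised structures, the charge on C4 at the transition state of the trifluoromethyl member, 0.02 e, is more positive than that at the transition state of the hydrogen member, -0.04 e. Next, go to the other end of the dipole. There the calculation has it that the charge on S5 at the transition state of the hydrogen member, 0.03 e, is more negative than that at the transition state of the trifluoromethyl member, 0.11 e.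

Where does the step end? The computed energies of the two sides say that the reaction energy in electronic energy between the separate, relaxed molecules of the two sides at ωB97M-V/def2-TZVP//B3LYP-D3(BJ)/def2-SVP in the gas phase for the trifluoromethyl member, -59.2 kcal/mol, is lower than that for the hydrogen member, -50.2 kcal/mol. And how do the barriers look with the method that produced the geometries? The barrier in electronic energy above the separated molecules at B3LYP-D3(BJ)/def2-SVP in the gas phase for the trifluoromethyl member, 0.9 kcal/mol, is lower than that for the hydrogen member, 4.6 kcal/mol.

Does the charge on S5 go along with the barrier here?

In this pair the lower barrier in electronic energy above the separated molecules at ωB97M-V/def2-TZVP//B3LYP-D3(BJ)/def2-SVP in the gas phase goes with the more positive charge on S5 at the transition state.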